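The step as drawn, for my own later use: `COC(=O)c1ccc([CH2:9][CH2:6][S@:8](C)=[O:1])cc1>>COC(=O)c1ccc([CH:9]=[CH2:6])cc1.C[S:8][OH:1]`. As drawn, from left to right, this step is a sulfoxide syn elimination.

Start with what is attached to the reacting atoms. C9 is a methylene carbon bonded directly to the benzene ring, and the ring carries a methyl ester at the position para to it. One of the two hydrogens on C9 is named H9. C6 is the neighbouring methylene carbon, bonded to C9 on one side and to S8 on the other. S8 is the sulfur of a sulfoxide: besides C6 it bears a methyl group and the oxygen O1, and it is drawn as a defined stereocentre. The atoms run C9, C6, S8, O1 along the chain, with H9 on one end of it and O1 at the other end. No formal charges are drawn in the reactant.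

On the right stand two molecules. One is the methyl ester of para-vinylbenzoic acid, in which C9 and C6 make up the vinyl group on the ring. The other is methanesulfenic acid, in which S8 bears the methyl group and O1, and O1 bears the former H9. H9 passes from C9 to O1: the H9-C9 bond breaks and the H9-O1 bond forms. The C6-S8 bond breaks, which separates the sulfur fragment from the two-carbon chain. C9-C6 rises to a double bond, and S8-O1 drops to a single bond.

Every structure stays as optimised in the gas phase; a solvent model changes the energy alone; every barrier is taken from the reactant at its lowest located minimum; the level is B3LYP-D3(BJ)/def2-SVP throughout, and the kind of energy is electronic. The barrier of this step is 22.8 kcal/mol in the gas phase, 24.7 kcal/mol in a conductor-like polarizable continuum model of acetonitrile, and the shift is +1.9 kcal/mol. Among the steps counted for the class, 106 in all, the shift of the barrier has +2.0 kcal/mol as its median and +0.8 kcal/mol to +3.0 kcal/mol as the span of eight in ten; this step is one of the counted; it lies within that span. When a further step of the class is taken up, the estimate of the barrier in the conductor-like model of acetonitrile is the value in the gas phase plus 2.0 kcal/mol; that estimate has a margin of 1.2 kcal/mol (so far does the span reach from its median); no error of a continuum model is in that margin, only the spread of the shift; more than half of the median shift is margin here (1.2 kcal/mol of 2.0 kcal/mol): the direction carries to a further step, the size much less so. On the present step 22.8 kcal/mol plus 2.0 kcal/mol comes out at 24.8 kcal/mol, while the conductor-like model of acetonitrile gives 24.7 kcal/mol; the two lie 0.1 kcal/mol apart, inside the margin; with nothing added the gap would be 1.9 kcal/mol. With the geometries unchanged, a better level, ωB97M-V/def2-TZVP, gives this step a gas-phase barrier of 33.8 kcal/mol.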